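The groups at the reacting atoms can be read straight off the drawn reaction, `C[S@:7](=[O:2])[CH2:4]/[CH:5]=[CH:8]/c1ccc(Cl)cc1>>C[S:7][O:2][C@@H:8](c1ccc(Cl)cc1)[CH:5]=[CH2:4]`: the sulfur S7 carries a methyl group and the oxygen O2, and its third substituent is the methylene carbon C4; C4 is joined to C5, C5 is double-bonded to C8, and C8 carries a para-chlorophenyl ring. As drawn, from left to right, this step is a [2,3]-sigmatropic rearrangement of an allylic sulfoxide or selenoxide (the Mislow-Evans type).

The reactant is a sulfoxide with a stereocentre at S7, and its allyl chain ends in an aryl-bearing alkene. That alkene is drawn trans, with C4 on C5 and the aryl ring on C8 lying on opposite sides of it. C4 bears two hydrogens, while C5 and C8 bear one each. The methyl group on sulfur and the chlorine on the ring lie outside the reacting atoms and appear unchanged on both sides of the arrow.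

On the way across, the oxygen O2 ends up on the aryl-bearing carbon: C8-O2 forms, and C4-S7 breaks. C5-C4 rises to a double bond. C8-C5 drops to a single bond, and S7-O2 drops to a single bond. At the saddle point, the reacting atoms S7, O2, C8, C5 and C4 form a ring of five atoms.

The product, `[CH2:4]=[CH:5][C@@H:8]([O:2][S:7]C)c1ccc(Cl)cc1`, is a sulfenate ester with a new carbon-oxygen bond and a terminal vinyl group. Its stereocentre is now C8, which bears a hydrogen, the aryl ring, O2 and the vinyl group, and S7 holds just the methyl group and O2.

B3LYP-D3(BJ)/def2-SVP, gas phase, for energies, geometries and harmonic frequencies alike; in this class one molecule passes through the saddle point, and both barriers count from the reactant at its lowest located minimum. Added here is the change in zero-point energy, the energy that a molecule's vibrations keep even at absolute zero. This reaction's barrier: 13.3 kcal/mol in electronic energy, 12.2 kcal/mol with zero-point energy; the correction is -1.1 kcal/mol. 114 reactions of the class are counted: their median correction is -0.7 kcal/mol, and four of five run from -1.0 kcal/mol to -0.5 kcal/mol. Taking 0.7 kcal/mol off the electronic barrier of each of these reactions gave the one with zero-point energy to within 0.3 kcal/mol in at least four cases in five: the margin to keep. Here: 12.6 kcal/mol with the median correction, 12.2 kcal/mol by the calculation: 0.4 kcal/mol apart, outside the margin. This step's electronic barrier is better taken from ωB97M-V/def2-TZVP, which on the same geometries gives 26.3 kcal/mol.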